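Start with the groups that sit on and next to the reacting atoms in this reaction: `CO[B:8](OC)[CH2:2][C:4](c1cc(F)cc(F)c1)=[O:6]>>CO[B:8](OC)[O:6][C:4](c1cc(F)cc(F)c1)=[CH2:2]`. The step drawn here, read from left to right, is a 1,3-shift of boron from carbon to oxygen in an alpha-boryl ketone. Now go through the left-hand structure with me. What does B8 carry? Two methoxy groups, each bonded through its oxygen, and the methylene carbon C2: three groups on boron as drawn, and you will find no formal charge anywhere in the molecule. What sits on C2? Two hydrogens, B8 and the carbonyl carbon C4. And on C4? O6 by a double bond, C2 by a single bond, and an aryl ring. That ring has six carbon atoms and carries two fluorine atoms, each meta to the ring carbon that bears the carbonyl group. O6 is bonded to C4 alone.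

Now follow the chain B8, C2, C4, O6 with your finger. Its two end atoms are the pair that become bonded: B8-O6 forms. B8-C2 breaks. Along the chain, C2-C4 rises to a double bond and C4-O6 drops to a single bond. What about the hydrogens, the methoxy groups and the aryl ring? Their bonds are drawn alike on both sides. What is new in the product, `[CH2:2]=[C:4]([O:6][B:8](OC)OC)c1cc(F)cc(F)c1`? Boron now bears three oxygen atoms, O6 and the two methoxy oxygens, and C2 has become a terminal methylene end, while C4 bears that methylene end, O6 and the aryl ring. Counted from the reactant at its lowest located minimum: electronic energies, gas phase, geometries from B3LYP-D3(BJ)/def2-SVP throughout. Between B3LYP-D3(BJ)/def2-SVP and ωB97M-V/def2-TZVP this step's barrier moves by -2.3 kcal/mol: from 29.6 kcal/mol to 27.3 kcal/mol. Of its class 50 steps are computed alike: for them that move has a median of -1.9 kcal/mol, and eight of ten lie between -2.9 kcal/mol and -0.8 kcal/mol: this step lies inside that span. What to allow for on a next step of this class computed alike: 1.1 kcal/mol around the barrier at B3LYP-D3(BJ)/def2-SVP with the class's median added, as in eight of ten or more of these steps. On this step itself 29.6 kcal/mol with the median added gives 27.7 kcal/mol, 0.4 kcal/mol from the 27.3 kcal/mol at ωB97M-V/def2-TZVP: within that allowance; with nothing added the two barriers lie 2.3 kcal/mol apart; this step is one of the 50 steps counted.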